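What barrier, what forming lengths and what transition state belong to the step `c1ccc([C:1]#[N+:2][CH2-:3])cc1.C/[CH:5]=[CH:9]\C(F)(F)F>>C[C@H:5]1[C:1](c2ccccc2)=[N:2][CH2:3][C@H:9]1C(F)(F)F`? The forecaster thought that the ylide should be among the most nucleophilic three-atom species, with a high-lying occupied orbital centred on C3, a placement that is probably mistaken, since in such an ylide that orbital is usually taken to be largest on the nitrile carbon, C1. As drawn, from left to right, this step is a 1,3-dipolar cycloaddition of a nitrile ylide to an alkene. Partner A is `[CH2-:3][N+:2]#[C:1]c1ccccc1`, which bears C1, N2 and C3, and partner B is `C/[CH:5]=[CH:9]\C(F)(F)F`, which bears C5 and C9.

The structures show what must change. C1 carries the phenyl group, C5 the methyl group and C9 the trifluoromethyl group. Two new bonds form, C1-C5 and C3-C9. The drawn product is a five-membered ring with one nitrogen atom in it.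

The forecaster reasoned that the phenyl group on C1 should raise that occupied orbital further. The trifluoromethyl group was expected to lower the empty orbital of partner B, so the main flow of electrons should run from partner A to partner B. That should make the barrier low. Two features were expected to hold it up: both new bonds should form at substituted carbons of a cis alkene, and the methyl group on C5 should meet the phenyl group on C1 across the same forming bond. For the distances, the forecaster argued that C3 should reach toward C9 on the polarized alkene (probably a misreading of its polarity, since the trifluoromethyl group should make C5 the electrophilic end), and that this bond should be clearly more advanced. It reasoned that the more carbene-like C1 should lag on C5 and that C1-C5 should stay the longer distance. The forecaster concluded that a low barrier, strong exothermicity and long forming distances should place the transition state early.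

Now the climb. What follows is electronic energy at ωB97M-V/def2-TZVP on geometries from B3LYP-D3(BJ)/def2-SVP in the gas phase, with each barrier counted from the separated molecules, wherever nothing else is named. For the saddle point linking the two sides, the calculation finds a barrier that comes to 2.2 kcal/mol in electronic energy above the separated molecules at ωB97M-V/def2-TZVP//B3LYP-D3(BJ)/def2-SVP in the gas phase. The blind forecast of 8.0 kcal/mol for the barrier in electronic energy above the separated molecules at ωB97M-V/def2-TZVP//B3LYP-D3(BJ)/def2-SVP in the gas phase turned out 5.8 kcal/mol too high. The whole step carries a -79.9 kcal/mol reaction energy in electronic energy between the separate, relaxed molecules of the two sides at ωB97M-V/def2-TZVP//B3LYP-D3(BJ)/def2-SVP in the gas phase.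

Two terms describe the saddle point itself. The electronic distortion energy of partner B at B3LYP-D3(BJ)/def2-SVP in the gas phase, 4.8 kcal/mol, is smaller than that of partner A, 8.6 kcal/mol. Against these distortions stands an electronic interaction energy of -15.0 kcal/mol between the two distorted partners at the transition state at B3LYP-D3(BJ)/def2-SVP in the gas phase. The frontier orbitals of the separate partners offer two pairings. One has the HOMO of partner A at -5.4 eV at B3LYP-D3(BJ)/def2-SVP with the LUMO of partner B at -0.7 eV at B3LYP-D3(BJ)/def2-SVP. The other has the HOMO of partner B at -7.8 eV at B3LYP-D3(BJ)/def2-SVP with the LUMO of partner A at -1.6 eV at B3LYP-D3(BJ)/def2-SVP. The gap from the HOMO of partner A to the LUMO of partner B at B3LYP-D3(BJ)/def2-SVP, 4.7 eV, is smaller than the gap from the HOMO of partner B to the LUMO of partner A at B3LYP-D3(BJ)/def2-SVP, 6.2 eV.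

Now the geometry, one new bond at a time. The optimised structure has C1-C5 at 2.37 Å at the transition state. The forecast of 2.55 Å for C1-C5 turned out 0.18 Å too long. The other new bond appears as C3-C9 at 2.60 Å. For this distance, the forecast of 2.25 Å for C3-C9 turned out 0.35 Å too short. For scale, the finished ring holds C1-C5 at 1.53 Å at the product end of the path and C3-C9 at 1.55 Å.

The remaining question is the look of the transition state, and it needs bond orders and charges. By bond order is meant the Wiberg bond order in the IAO basis, by charge the IAO charge, at B3LYP-D3(BJ)/def2-SVP. C1 starts with a charge of -0.09 e on C1 at the reactant end of the path and reaches a charge of 0.04 e on C1 at the transition state. On partner B, C9 has a charge of -0.22 e on C9 at the reactant end of the path and then a charge of -0.27 e on C9 at the transition state. Among the bonds already present in the reactants, the saddle point has C5-C9 with a bond order of 1.63 and C3-N2 with a bond order of 1.49. The forming bonds appear with C1-C5 with a bond order of 0.25 and C3-C9 with a bond order of 0.19. How far have they come on the way to the product? C1-C5 has covered 25% of the way to its product bond order, and C3-C9 has covered 20% of the way to its product bond order. The two forming bonds have made 22% of their change in bond order on average. The same structure carries a synchronicity of 0.88 at the transition state. The blind forecast that the transition state would be early holds: this is an early transition state.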